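`C=[C:4]=[CH:2][C:1](=[O:7])[NH:8]C`

Two bonds carry this step: N8-C4 forms and N8-C1 breaks. In the reactant `C=[C:4]=[CH:2][C:1](=[O:7])[NH:8]C` the methylamino nitrogen N8 is attached to the carbonyl carbon C1, which also bears O7 and is linked through C2 to C4, the central carbon of the allene unit. In the product `C=[C:4]([CH:2]=[C:1]=[O:7])[NH:8]C` the same nitrogen stands on C4. As drawn, C2-C4 drops to a single bond, while C1-C2 rises to a double bond, so that C2, C1 and O7 make up a ketene unit. The nitrogen thus moves from C1 to C4 across C2, and at the saddle point the reacting atoms N8, C1, C2 and C4 form a ring of four atoms. The whole reaction is `C=[C:4]=[CH:2][C:1](=[O:7])[NH:8]C>>C=[C:4]([CH:2]=[C:1]=[O:7])[NH:8]C`.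

The saddle point and the minima on both sides of it were optimised at B3LYP-D3(BJ)/def2-SVP; every other level enters as a single point on those geometries. Two questions are open. How high is the barrier of this migration? And by how much does the number move when the level is changed while the geometries are kept? An energy needs its convention stated beforehand: barriers are counted from the minimum at the reactant end of the path; unless something else is named they are given in electronic energy, in the gas phase, at B3LYP-D3(BJ)/def2-SVP.

The shift comes ahead of the absolute values. In the calculation, set against B3LYP-D3(BJ)/def2-SVP, ωB97M-V/def2-TZVP//B3LYP-D3(BJ)/def2-SVP raises the barrier, counted from the minimum at the reactant end of the path, by 1.3 kcal/mol, both in electronic energy in the gas phase.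

Now the barriers themselves, level by level. The computed values are these: on the geometries optimised at B3LYP-D3(BJ)/def2-SVP, the saddle point's and those of the minima on both sides, the barrier in electronic energy above the minimum at the reactant end of the path in the gas phase comes to 40.5 kcal/mol at B3LYP-D3(BJ)/def2-SVP, 41.5 kcal/mol at B3LYP/def2-SVP and 41.8 kcal/mol at ωB97M-V/def2-TZVP.

What remains is the energy balance between the two minima. For the geometry's own level the calculation finds a reaction energy in electronic energy between the minima at the two ends of the path at B3LYP-D3(BJ)/def2-SVP in the gas phase that comes to 7.6 kcal/mol. The second level yields a reaction energy in electronic energy between the minima at the two ends of the path at B3LYP/def2-SVP//B3LYP-D3(BJ)/def2-SVP in the gas phase that comes to 8.6 kcal/mol. The third level has a reaction energy in electronic energy between the minima at the two ends of the path at ωB97M-V/def2-TZVP//B3LYP-D3(BJ)/def2-SVP in the gas phase that comes to 7.3 kcal/mol.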